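One bond has to form and one has to break in `CC(C)[CH2:9][C:2][O:4]C>>CC(C)/[CH:9]=[CH:2]\[O:4]C`: H9-C2 forms and H9-C9 breaks. Read the left side atom by atom. C2 is bonded to just two neighbours, C9 and O4, and it carries no hydrogen. O4 bears a methyl group. C9 holds H9, a second hydrogen and an isopropyl group. On the right side the former H9 sits on C2, the second hydrogen and the isopropyl group stay on C9, and C9-C2 rises to a double bond. H9 travels between two atoms that are already bonded to each other, and no carbon skeleton is rebuilt.

As drawn, from left to right, this step is a 1,2-shift of hydrogen in a singlet carbene.

Two things have to be fixed for all that comes now: how energies are counted and how bonds are gauged. What follows is electronic energy at B3LYP-D3(BJ)/def2-SVP in the gas phase wherever nothing else is named, with each barrier counted from the minimum at the reactant end of the path. By bond order is meant the Wiberg bond order in the IAO basis, by charge the IAO charge. The atom to watch is H9, with C9 on one side and C2 on the other. Where does it stand near the start of the stretch in which the bonds change? In the calculation, at 6% of the stretch of the path in which the bonds change the electronic energy at B3LYP-D3(BJ)/def2-SVP in the gas phase is 4.9 kcal/mol above the minimum at the reactant end of the path, with H9-C2 at 1.78 Å (bond order 0.09), H9-C9 at 1.13 Å (0.84).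

The next landmark on the way to C2 is the saddle point. Where does the transition state lie? As computed, the transition state lies at 54% of the stretch of the path in which the bonds change. How far have the bond changes come there? Judged by how far the bond changes have come at the transition state, 52% on average (under 40% early, over 60% late), the transition state is central; the per cent of the stretch says where it lies on the way, which is another measure.

How high does the path reach at that structure? The climb comes out as a barrier of 20.3 kcal/mol in electronic energy above the minimum at the reactant end of the path at B3LYP-D3(BJ)/def2-SVP in the gas phase. Beside it stands a barrier of 21.3 kcal/mol in electronic energy above the minimum at the reactant end of the path at ωB97M-V/def2-TZVP//B3LYP-D3(BJ)/def2-SVP in the gas phase. The path has a single stage.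

Now H9 again, on the other side of the transition state. Which of the two carbons holds it there, C9 or C2? On the computed path, at 73% of the stretch of the path in which the bonds change the electronic energy at B3LYP-D3(BJ)/def2-SVP in the gas phase is 13.7 kcal/mol above the minimum at the reactant end of the path, with H9-C2 at 1.21 Å (bond order 0.73), H9-C9 at 1.55 Å (0.19).

At 73% of that stretch the path is not yet at its end: the energy there lies 55.8 kcal/mol above the minimum at the product end of the path. The step as a whole has a -42.1 kcal/mol reaction energy in electronic energy between the minima at the two ends of the path at B3LYP-D3(BJ)/def2-SVP in the gas phase.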